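`O=[C:9]=[CH:2]Cl.C[Si](C)(C)CC[CH:8]=[O:4]`

Two bonds have to be made. C2-C8 forms between the ketene carbon that bears the chlorine and the aldehyde carbon, and C9-O4 forms between the ketene carbon that carries the oxygen and the aldehyde oxygen. Nothing is broken outright: C2-C9 drops to a single bond, and C8-O4 drops to a single bond. The ketene `O=[C:9]=[CH:2]Cl` meets the aldehyde `C[Si](C)(C)CC[CH:8]=[O:4]`, and the product `C[Si](C)(C)CC[C@H:8]1[O:4][C:9](=O)[C@H:2]1Cl` holds a four-membered ring of C2, C8, O4 and C9, with the chlorine on C2 and the chain ending in the trimethylsilyl group on C8.

A careful reader wants to know what stands behind any barrier quoted for this step. The saddle point and the minima on both sides were optimised at B3LYP-D3(BJ)/def2-SVP in gas phase, and every other level here is a single point on those geometries. What happens to the barrier when the level changes and the geometries stay? Does each change go the same way, and by how much? The level is B3LYP-D3(BJ)/def2-SVP in the gas phase and the energies are given in electronic energy, unless something else is named; a barrier is counted from the separated molecules.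

Start with the level whose name lies closest to the geometry's own. Set against B3LYP-D3(BJ)/def2-SVP, B3LYP/def2-SVP//B3LYP-D3(BJ)/def2-SVP raises the barrier, counted from the separated molecules, by 6.5 kcal/mol, both in electronic energy in the gas phase. Now change functional and basis set at once. Set against B3LYP-D3(BJ)/def2-SVP, M06-2X/def2-TZVP//B3LYP-D3(BJ)/def2-SVP raises the barrier, counted from the separated molecules, by 5.9 kcal/mol, both in electronic energy in the gas phase.

Those are differences only, and a paper quotes a barrier at some stated level. What, then, are the barriers themselves? With the saddle point and the minima on both sides kept as optimised at B3LYP-D3(BJ)/def2-SVP, the barrier in electronic energy above the separated molecules in the gas phase comes to 11.5 kcal/mol at B3LYP-D3(BJ)/def2-SVP, 18.0 kcal/mol at B3LYP/def2-SVP and 17.4 kcal/mol at M06-2X/def2-TZVP.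

One question remains open: how much energy separates the two starting molecules from the ring, level by level? The calculation arrives at a -39.1 kcal/mol reaction energy in electronic energy between the separate, relaxed molecules of the two sides at B3LYP-D3(BJ)/def2-SVP in the gas phase. Beside it stands a -34.1 kcal/mol reaction energy in electronic energy between the separate, relaxed molecules of the two sides at B3LYP/def2-SVP//B3LYP-D3(BJ)/def2-SVP in the gas phase. The remaining entry for this step is a -38.1 kcal/mol reaction energy in electronic energy between the separate, relaxed molecules of the two sides at M06-2X/def2-TZVP//B3LYP-D3(BJ)/def2-SVP in the gas phase.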